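Put yourself in the seat of somebody who has only the drawn structures. The forecaster thought at once of methane leaving a ring in one thermal step. Before we follow that thought, look at what is drawn. The reactant is `C[C:7]1=[N:5][C:3](C)([CH3:4])O[CH2:2]1`, a five-membered ring with one oxygen and one nitrogen. C3 stands between the oxygen and N5 and carries two methyl groups, and one of these is C4. C2 stands between the oxygen and C7 and carries H2. The products are `[CH4:4]` and `C[c:7]1[n:5][c:3](C)o[cH:2]1`. Which bonds must change? C2-H2 breaks, C3-C4 breaks, and C4-H2 forms, and that is how methane comes to stand beside the ring.

Now the reasoning. The forecaster pictured H2 bridging C2 and C4 while the departing methyl group pulls away from C3. It reasoned that such a loss of an alkane should be demanding, since a carbon-carbon bond and a carbon-hydrogen bond would both have to be given up while the new bond to hydrogen forms at a carbon that it thought poorly prepared to take a hydrogen. The forecaster argued that the conjugated ring of the product would bring the cost down against that of a plain alkane loss. It also thought that the two methyl groups on C3 would help by stabilising positive character there, but it was mistaken to count both, since C4 is the one that leaves and only the other stays on C3. From these points the forecaster arrived at its expected barrier. For the geometry, the forecaster expected C3-C4 to be clearly stretched at the saddle point, and it expected C4-H2 to be partly made. The forecaster judged that a synchronous step of this kind should have a transition state of intermediate character, that is, a central one.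

So much for what you can say with your eyes alone. What does the calculation say? Start with the geometry, as you always do with a saddle point. In the reactant the optimised structure has C3-C4 measuring 1.53 Å at the reactant end of the path. Go on to the saddle point and you find C3-C4 measuring 2.26 Å at the transition state. On this distance, the forecast of 2.10 Å for C3-C4 came out 0.16 Å too short.

Next, the hydrogen in flight. Where does H2 stand between its two carbons? It starts with C2-H2 measuring 1.11 Å at the reactant end of the path. At the saddle point, C2-H2 at the transition state, 1.30 Å, is shorter than C4-H2, 1.57 Å. The blind forecast of 1.45 Å for C4-H2 at the transition state came out 0.12 Å too short, which counts as a hit. For reference, finished methane shows C4-H2 measuring 1.10 Å at the product end of the path. What moves in the imaginary mode? The saddle point has a single imaginary frequency of 1282i cm-1, and of the stretching of the three forming and breaking bonds in the imaginary mode, C4-H2 makes up 62%.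

Lengths are one way to look at a bond, and bond orders are another. A word on terms: by bond order is meant the Wiberg bond order in the IAO basis, by charge the IAO charge, at B3LYP-D3(BJ)/def2-SVP. Take the three bonds one at a time. For the departing methyl group, C3-C4 stands at 59% of its change in bond order at the transition state. For the bond that gives up the hydrogen, C2-H2 stands at 39% of its change in bond order, and for the bond that receives it, C4-H2 stands at 36% of its change in bond order. You also learn that C2-H2 and C4-H2 are about equally far along at the transition state. Over the whole set, the three forming and breaking bonds have made 45% of their change in bond order on average at the transition state, and the analysis reports a synchronicity of 0.84 at the transition state. How many stages are there? Here the path has a single stage. As to where the saddle point lies along the way, the blind forecast that the transition state would be central holds: the saddle point is central.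

A glance at C4 itself is worth your time. It carries a charge of -0.39 e on C4 at the reactant end of the path and then a charge of -0.55 e on C4 at the transition state.

Only the energies remain. Note the convention before you write anything down: what follows is electronic energy at ωB97M-V/def2-TZVP on geometries from B3LYP-D3(BJ)/def2-SVP in the gas phase wherever nothing else is named, with each barrier counted from the minimum at the reactant end of the path. From end to end the step shows a reaction energy of 0.6 kcal/mol in electronic energy between the minima at the two ends of the path at ωB97M-V/def2-TZVP//B3LYP-D3(BJ)/def2-SVP in the gas phase. And how high is the climb? The computed path has a barrier in electronic energy above the minimum at the reactant end of the path at ωB97M-V/def2-TZVP//B3LYP-D3(BJ)/def2-SVP in the gas phase that comes to 71.0 kcal/mol. Set beside that number, the blind forecast of 62.0 kcal/mol for the barrier in electronic energy above the minimum at the reactant end of the path at ωB97M-V/def2-TZVP//B3LYP-D3(BJ)/def2-SVP in the gas phase came out 9.0 kcal/mol too low.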